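Read straight from the drawn structures, the reactant `c1cc([C@@H:3]2[CH:2]=[CH:1][CH2:4]2)ccn1` carries one substituent on its reacting atoms: a pyridine ring, joined to C3 through the ring carbon opposite its nitrogen. C3 also bears one hydrogen, and it is the one stereocentre of the reactant. C4, its neighbour in the ring, is a methylene carbon with two hydrogens and no other group. C2 and C1, the two alkene carbons, bear one hydrogen each. The product is `c1cc(/[CH:3]=[CH:2]\[CH:1]=[CH2:4])ccn1`, an open chain of the same four labelled carbons, with the pyridine ring still on C3 and with C4 as a methylene end. As drawn, from left to right, this step is an electrocyclic ring opening of a cyclobutene.

The reactant holds a ring of four carbon atoms with one double bond, and the pyridine ring is a separate ring attached to it. The drawings state which atoms are joined on each side of the arrow; what happens between the two ends is a matter for the calculation. Compared atom by atom, they give the bookkeeping of the step. C3-C4 breaks, and this is the one bond that is lost. No bond forms between atoms that were unconnected in the reactant. C3-C2 rises to a double bond. C1-C4 rises to a double bond. C2-C1 drops to a single bond. The labelled carbons thus run as a chain in the order C3, C2, C1, C4, with a double bond at each end and a single bond in the middle.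

The two atoms of the breaking bond differ as drawn: C3 bears the pyridine ring, and C4 bears two hydrogens. In the product C3 is no longer a stereocentre. The drawing fixes the double bond between C3 and C2 instead, with the pyridine ring and C1 cis across it, and that double bond stands directly on the pyridine ring. Every bond of the pyridine ring is drawn alike on both sides of the arrow.

How far a bond has come means the share that it has made of its change in Wiberg bond order between the path's two ends; energies are electronic, at B3LYP-D3(BJ)/def2-SVP, in the gas phase, counted from the minimum at the reactant end of the path. 34.8 kcal/mol is the barrier, -9.4 kcal/mol the reaction energy. At the saddle point C3-C4 measures 2.20 Å (bond order 0.55). At the saddle point the breaking bond has come 46% of its way; its class, 210 steps computed alike, has a median of 45%, with eight of ten from 41% to 49%: this step lies inside that span. Of these steps the half with a reaction energy of -9.5 kcal/mol or under has its saddle points at a median of 46%, the other half at 43%: 3 points apart, the more downhill half the further along, but step by step no tie bears it out (a correlation of +0.08 between reaction energy and progress): in this class the two halves do not part clearly; this step is of the less downhill half. Three classes, computed alike and ordered by their median reaction energies, each with that median and, behind it, the median of how far the bonds have come at its saddle points: 205 steps of the kind a 1,3-dipolar cycloaddition of a nitrile sulfide to an alkyne: -75.4 kcal/mol, 18%; 54 steps of the kind a ring closure of an alpha-diazoimine to a 1,2,3-triazole: -22.4 kcal/mol, 20%; this step's own class, 210 steps: -9.5 kcal/mol, 45%. Within 4 points of the median of this step's class: there lie eight of ten or more of its steps, and so much a next step of the class has to allow for.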